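`c1ccc([C:4]#[N+:2][CH2-:8])cc1.C[C:5]#[C:1]c1ccoc1`

A phenyl ring sits on C4 and two hydrogens on C8 in the reactant `c1ccc([C:4]#[N+:2][CH2-:8])cc1`, whose chain runs from C4 through N2 to C8. A methyl group sits on C5 and a furan ring on C1 in the reactant `C[C:5]#[C:1]c1ccoc1`; the furan joins C1 through the ring carbon next but one to its oxygen. On the product side stands `C[C:5]1=[C:1](c2ccoc2)[CH2:8][N:2]=[C:4]1c1ccccc1`.

As drawn, from left to right, this step is a 1,3-dipolar cycloaddition of a nitrile ylide to an alkyne.

What is each molecule? In the ylide, C4 and N2 share a triple bond, N2 carries a formal positive charge and C8 a formal negative charge. In the alkyne, C5 and C1 share a triple bond. The product is one neutral molecule built on a five-membered ring of four carbons and one nitrogen.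

Which atoms join? Two bonds form: C4-C5 forms between the phenyl-bearing carbon and the methyl-bearing carbon, and C8-C1 forms between the methylene end and the furan-bearing carbon.

What is gone? No bond breaks outright and no atom leaves either molecule. C5-C1, triple in the alkyne, is a double bond in the product. The carbon-nitrogen triple bond of the ylide is likewise a double bond there, between the same two atoms. The formal charges on N2 and C8 are gone.

And the nitrogen? N2 has exactly two neighbours in the product, C4 and C8, both in the ring.

All energies are electronic energies in the gas phase; each reaction energy is taken between the separate, relaxed molecules of the two sides; only the level of the energy changes: the geometries are those of B3LYP-D3(BJ)/def2-SVP.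

This step's reaction energy reads -80.1 kcal/mol at B3LYP/def2-SVP and -89.9 kcal/mol at B3LYP-D3(BJ)/def2-SVP; that is a shift of -9.8 kcal/mol.

Within the class, over 296 counted steps, the median shift is -7.3 kcal/mol, with eight of ten between -9.4 kcal/mol and -5.8 kcal/mol; this step, one of those counted, lies under that span.

For a further step in this class, take 7.3 kcal/mol off its reaction energy at B3LYP/def2-SVP to estimate the one at B3LYP-D3(BJ)/def2-SVP; the margin is 2.1 kcal/mol, that span's farthest reach from its median; what the margin covers is the shift's spread among the counted steps, not the error of either level.

This step by the rule: -80.1 kcal/mol less 7.3 kcal/mol comes to -87.4 kcal/mol, against -89.9 kcal/mol at B3LYP-D3(BJ)/def2-SVP, 2.5 kcal/mol away, outside the margin.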